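Before trusting any figure, it is fair to ask what a forecaster had to work with. It had the structures and the list of bonds that change, drawn like this: `c1(c(C#N)[c:7]([Cl:4])nc(N2CCCCC2)c1C#N)-c1ccccc1.c1[n-:3]ncc1>>c1ccccc1-c1c(c(N2CCCCC2)n[c:7](-[n:3]2nccc2)c1C#N)C#N.[Cl-:4]`. The drawing shows an attack by an anion at an aromatic carbon that bears a halogen. C7 bears Cl4 in the substrate, and N3 bears the formal negative charge of the pyrazolide. In the product C7 is bonded to N3, and chloride is a separate anion. So C7-N3 forms and C7-Cl4 breaks. What lay out of sight was every number of the calculation: the height of the barrier, and the lengths of these two bonds at the transition state.

What would have to be known to estimate the barrier? The forecaster reasoned that the ring nitrogen beside C7 and the cyano groups should strongly activate that carbon. It expected the piperidine nitrogen to work against this only in part. The forecaster thought that the anion would bind to the ring beforehand and that this binding would have to be paid back in part. The pyrazolide would also have to give up some of its delocalised charge. The forecaster reasoned from these costs and that help to one figure for the barrier.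

What, then, of the two bonds at the transition state? The forecaster reasoned that the ring would absorb the charge, so C7-Cl4 should be only moderately stretched. It expected C7-N3 to be long compared with the same bond in the product.

Each of these claims needs its number. Counting starts at the partners' complex, with gas-phase electronic energy. Both energies and geometries come from a neural network potential, OrbMol v2.

How high is the barrier? The calculation arrives at a barrier that comes to 2.9 kcal/mol. The blind guess of 11.0 kcal/mol for the barrier lies 8.1 kcal/mol over the calculated value. Only one starting arrangement and conformer of the partners was followed.

What separates the two sides of the equation? The step carries a -36.2 kcal/mol reaction energy between the minima at either end, where the products lie together as one complex.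

How far have the two bonds changed at the transition state? GFN2-xTB gave charges and Wiberg bond orders. The computed structure has a bond order of 0.24 for C7-N3 in the transition state beside a bond order of 0.95 for C7-Cl4.

What distances go with these? For the bond that forms, the computed geometries have C7-N3 at 1.41 Å at the path's product end and C7-N3 at 2.23 Å at the saddle. The guess of 1.88 Å for C7-N3 is 0.35 Å shorter than the calculated value.

And the bond that breaks? Here the geometries give C7-Cl4 measuring 1.73 Å at the reactant end and C7-Cl4 at 1.74 Å at the saddle. The forecast of 1.93 Å for C7-Cl4 is 0.19 Å longer than the calculated value. The potential stands in for ωB97M-V with def2-TZVPD. The energy of the saddle point was lowered by three tenths of a kcal/mol, a shift fitted to DFT on steps of this kind.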